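`CC[N+:4](=[CH2:6])[O-:7].COC(=O)C[C:8](C)=[CH2:9]`

Two new bonds have to be made here, C6-C9 and O7-C8, and as drawn none has to be broken. The step as drawn is `CC[N+:4](=[CH2:6])[O-:7].COC(=O)C[C:8](C)=[CH2:9]>>CC[N:4]1[CH2:6][CH2:9][C@@:8](C)(CC(=O)OC)[O:7]1`. As drawn, from left to right, this step is a 1,3-dipolar cycloaddition of a nitrone to an alkene.

The nitrone `CC[N+:4](=[CH2:6])[O-:7]` carries an ethyl group on N4. That nitrogen bears the formal positive charge, is joined to the methylene carbon C6 by a double bond, and holds O7, which bears the formal negative charge, by a single bond. The alkene `COC(=O)C[C:8](C)=[CH2:9]` has a terminal methylene carbon, C9, double-bonded to C8. C8 also bears a methyl group and a methylene group that leads on to the methyl ester group.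

In the drawn product `CC[N:4]1[CH2:6][CH2:9][C@@:8](C)(CC(=O)OC)[O:7]1`, the five atoms N4, C6, C9, C8 and O7 make up one ring. C6-N4 drops to a single bond, and C9-C8 drops to a single bond as well. N4 and O7 carry no formal charge in that ring, and they remain joined to each other. C8 keeps its methyl group and its ester-bearing chain, and it is drawn as a stereocentre.

To follow these atoms along the path, two conventions are needed. Here the level is B3LYP-D3(BJ)/def2-SVP in the gas phase, energies are told in electronic energy and a barrier is measured from the complex of the two partners, save where something else is named. By bond order is meant the Wiberg bond order in the IAO basis, by charge the IAO charge.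

The atoms to watch are C6 and C9, and O7 and C8, the two pairs that the new bonds join. How far apart do these pairs stand at a point on the climb? 24% into the stretch of the path in which the bonds change, the electronic energy at B3LYP-D3(BJ)/def2-SVP in the gas phase stands at 10.7 kcal/mol above the complex of the two partners; C6-C9 is 2.46 Å long (bond order 0.14), O7-C8 is 2.40 Å long (0.11).

Where does the transition state lie? The transition state is reached at 47% of the stretch of the path in which the bonds change. The reacting atoms form a ring of five atoms there, and this transition state is endo, with the methyl group on C8 as the reference group.

How high does it stand? The calculation gives a 15.1 kcal/mol barrier at B3LYP-D3(BJ)/def2-SVP in the gas phase, in electronic energy, above the complex of the two partners. Beside it stands an 18.5 kcal/mol barrier at ωB97M-V/def2-TZVP//B3LYP-D3(BJ)/def2-SVP in the gas phase, in electronic energy, above the complex of the two partners.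

What share of their change in bond order have the two forming bonds made at the transition state? The two forming bonds have made 37% of their change in bond order at the transition state, on average: by that measure (under 40% early, over 60% late) it is early; where it lies on the way, in per cent of the stretch, is another measure. Along the path the bonds change in one stage.

How long are C6-C9 and O7-C8 on the far side of the barrier? 98% into the stretch of the path in which the bonds change, the electronic energy at B3LYP-D3(BJ)/def2-SVP in the gas phase stands at 16.4 kcal/mol below the complex of the two partners; C6-C9 is 1.57 Å long (bond order 0.97), O7-C8 is 1.62 Å long (0.82).

At 98% of that stretch the path is not yet at its end: the energy there lies 6.2 kcal/mol above the minimum at the product end of the path. In the calculation the step has a -22.6 kcal/mol reaction energy at B3LYP-D3(BJ)/def2-SVP in the gas phase, in electronic energy, between the minima at the two ends of the path.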